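Groups first, straight off the drawing. The six-membered ring of `O=C(C(F)(F)F)[C:12]1=[CH:3][CH:9]=[CH:4][CH2:6][CH2:10]1` has two neighbouring methylene carbons, C6 and C10, and these hold the hydrogens that react: H6 on C6, H10 on C10. C10 has C12 as its other ring neighbour, and C12 carries the ketone carbonyl with its trifluoromethyl group. C6 has C4 as its other ring neighbour, and C4 is one end of the C9-C4 double bond. The second molecule, `C[C:2]#[C:7]C`, is an alkyne whose carbons C2 and C7 each carry one methyl group.

The step as drawn: `O=C(C(F)(F)F)[C:12]1=[CH:3][CH:9]=[CH:4][CH2:6][CH2:10]1.C[C:2]#[C:7]C>>O=C(C(F)(F)F)[c:12]1[cH:3][cH:9][cH:4][cH:6][cH:10]1.C/[CH:2]=[CH:7]\C`.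

As drawn, from left to right, this step is a transfer of two hydrogens from a cyclohexadiene to an alkyne, drawn as one step.

On the product side H6-C2 forms and H10-C7 forms, while C6-H6 breaks and C10-H10 breaks. H6 passes from C6 to C2, and H10 passes from C10 to C7.

The ring product is `O=C([c:12]1[cH:3][cH:9][cH:4][cH:6][cH:10]1)C(F)(F)F`, a benzene ring with C12 as the ring carbon bearing the trifluoromethyl ketone. C6-C10, C6-C4, C10-C12 and C3-C9 are drawn single on the left, and each gains double-bond character in that ring. C9-C4 and C3-C12, drawn double on the left, are ring bonds of the benzene on the right.

The other product is the alkene `C/[CH:2]=[CH:7]\C`. C2-C7 is drawn triple on the left and double on the right, and C2 now bears the former H6 and one methyl group, C7 H10 and the other methyl group. The drawing has the two methyl groups cis across C2-C7.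

The energies are electronic, in the gas phase; the two levels differ in how the energy is computed, not in the structures: the geometries are those of B3LYP-D3(BJ)/def2-SVP; reaction energies are differences between the separate, relaxed molecules of the two sides.

The reaction energy of this step is -44.2 kcal/mol at B3LYP-D3(BJ)/def2-SVP, -40.9 kcal/mol at ωB97M-V/def2-TZVP, a shift of +3.3 kcal/mol.

For this class (46 counted steps), the median shift is +4.2 kcal/mol and eight of ten fall between +3.3 kcal/mol and +5.3 kcal/mol; this step is among those counted and lies at the lower end of that span.

For a further step of this class, the estimate of the reaction energy at ωB97M-V/def2-TZVP is the value at B3LYP-D3(BJ)/def2-SVP plus 4.2 kcal/mol, with a margin of 1.1 kcal/mol, as far as that span reaches from the median; it is the shift's spread that the margin measures: how near either level comes to the true value is another matter.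

Worked on this step, -44.2 kcal/mol plus 4.2 kcal/mol makes -40.0 kcal/mol; the calculation at ωB97M-V/def2-TZVP has -40.9 kcal/mol, a gap of 0.9 kcal/mol, inside the margin; taken over unchanged, the value at B3LYP-D3(BJ)/def2-SVP would lie 3.3 kcal/mol from the one at ωB97M-V/def2-TZVP.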